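On seeing `[n:6]1[n:8][c:11](C)[n:5][n:10][c:4]1-c1ccc(cc1)C(=O)Nc1nnc(SCC(OC2CCCC2)=O)[nH]1.[CH2:7]=[CH:2]OC>>[C@H:2]1(OC)[C@:11]2(C)[N:5]=[N:10][C@:4]([CH2:7]1)([N:6]=[N:8]2)c1ccc(C(Nc2[nH]c(nn2)SCC(OC2CCCC2)=O)=O)cc1` the forecaster thought of the tetrazine ring as an electron-poor diene across C4 and C11, with the methyl vinyl ether as its electron-rich dienophile. The drawing shows a cycloaddition of an alkene to a tetrazine, as far as the bicycle that still holds nitrogen. In the substrate a six-membered ring holds four nitrogen atoms and two carbon atoms. C4 carries the aryl ring, whose para position bears an amide carbonyl, and C11 carries a methyl group. In the methyl vinyl ether C2 bears the methoxy group and C7 is the terminal methylene carbon. In the product C4 is bonded to C7 and C11 is bonded to C2. The forecaster was given the structures, the bonds that change, the method and what was asked, but no number.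

The forecaster expected both new bonds to develop in a single transition state, and it expected them to develop unevenly. The forecaster reasoned that the methoxy group would make C7 the nucleophilic end of the alkene by pushing electron density onto it. In the forecaster's view C4 would be the more electrophilic ring carbon because the amide carbonyl on its aryl ring would withdraw electrons, but that premise is mistaken, as a conjugated acceptor favours the far carbon of a diene, here C11, as the electrophilic end. On that mistaken premise the forecaster judged that the weakly donating methyl group would leave C11 the less electrophilic partner. It reasoned that the oxygen lone pair would stabilise oxocarbenium character at C2. The forecaster expected C11-C2 to be the longer of the two new bonds at the transition state.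

For the barrier the forecaster judged this tetrazine only moderately activated, with a methyl group and an aryl group in place of strong acceptors. It thought that both substituents would stabilise the ring. The forecaster reasoned that distorting the ring out of planarity would be the main cost, and it expected strong donor-acceptor orbital interaction to offset that cost. The forecaster reasoned that the polarised transition state would stay unstabilised in the gas phase.

Now the calculation. The neural network potential OrbMol v2 supplied the geometries and energies. The potential aims to copy ωB97M-V/def2-TZVPD. A small network trained on similar steps at the potential's target DFT level corrected geometries and energies alike. Turning to the energies, counting starts at the complex of both partners, with gas-phase electronic energy. This step has an activation barrier of 21.7 kcal/mol. The blind guess of 16.5 kcal/mol for the barrier lies 5.2 kcal/mol under the calculated value. Its two sides are separated by an energy of reaction of -10.6 kcal/mol between the path's two minima. The start is one located arrangement of the partners, in one conformer, which need not be the lowest.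

The next question is how far each bond has changed at the saddle point. Bond orders (Wiberg) and charges were computed with GFN2-xTB. The two new bonds show a C4-C7 bond order of 0.42 in the transition state and a C11-C2 bond order of 0.25. The former alkene bond has a C7-C2 bond order of 1.43. Within the ring, the carbon-nitrogen bonds on one side show an N6-C4 bond order of 1.19 and a C4-N10 bond order of 1.17. Those on the other side show a C11-N8 bond order of 1.25 and a C11-N5 bond order of 1.24. The nitrogen-nitrogen bonds of the ring stand at an N8-N6 bond order of 1.54 and an N10-N5 bond order of 1.56.

The geometry comes last. As a reference, the two new bonds appear as C4-C7 at 1.55 Å at the product end and C11-C2 at 1.56 Å at the path's product end. The saddle point itself has C4-C7 at 1.99 Å in the transition structure. The guess of 2.08 Å for C4-C7 is 0.09 Å longer than the calculated value. C11-C2 at the transition state, 2.21 Å, is longer than C4-C7, 1.99 Å. The blind guess of 2.42 Å for C11-C2 at the saddle point is 0.21 Å longer than the calculated value.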